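Notes on this one. The forecaster could see the structures and which bonds change, plus the level and the medium; it could see no number from the calculation.

The step as drawn: `O=[C:7](/C(CC)=C/c1ccc(OC)c(c1)C(NCc1ccc(cc1)C(F)(F)F)=O)[O-:4].[CH3:8][Br:9]>>COc1ccc(/C=C(/[C:7]([O:4][CH3:8])=O)CC)cc1C(NCc1ccc(C(F)(F)F)cc1)=O.[Br-:9]`. The step is a substitution of halide by a carboxylate.

The carboxylate sits at C7, on an alkene carbon that also bears an ethyl group. The other alkene carbon carries an aryl ring with a methoxy group and an amide, and the amide nitrogen bears a benzyl group carrying a trifluoromethyl group. O4 carries the negative charge on the left, and in bromomethane C8 is bonded to Br9. O4-C8 forms and C8-Br9 breaks. On the right stands the ester group with C8 as its methyl carbon, beside bromide.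

From those structures one would expect O4 to attack C8 from the back, along the axis of the carbon-bromine bond. The forecaster reasoned that a carboxylate is a delocalised, fairly weak nucleophile with its charge shared over two oxygens. It judged that the alkene and the aryl ring would offer little extra stabilisation. It thought the ethyl group would add little hindrance at an unhindered methyl centre. The forecaster assumed that the remote trifluoromethyl group and amide would have minor direct influence. The forecaster reasoned that bromide would be the much more stable anion, so the step should be clearly exergonic with a somewhat early transition state. It assumed that free-energy corrections should add a little to the electronic barrier. For the geometry, C8-Br9 should be stretched past its normal length, and O4-C8 should stay long beside a finished ester bond.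

The origin of the coordinates and energies is OrbMol v2, which is a neural network potential. For these notes, the zero is the partners' complex, in gas-phase free energy (298 K and 1 atm, Grimme's treatment of low modes), unless said otherwise.

How high is the step? The computation finds a barrier that comes to 13.4 kcal/mol. The blind forecast of 15.0 kcal/mol for the barrier turned out 1.6 kcal/mol too high. The path was traced from a single initial conformer.

Now the bonds at the transition state. Charges and Wiberg bond orders stem from GFN2-xTB. The new carbon-oxygen bond appears with an O4-C8 bond order of 0.32 at the saddle point, and the carbon-bromine bond with a C8-Br9 bond order of 0.57. The carboxylate's own bond comes in with a C7-O4 bond order of 1.39.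

On lengths, the ester in the product has O4-C8 at 1.42 Å at the product end, and the optimised saddle point has O4-C8 measuring 2.02 Å in the transition structure. The guess of 2.02 Å for O4-C8 was right to the printed digit. Bromomethane in the reactant has a C8-Br9 distance of 1.97 Å at the path's start, and the saddle point shows C8-Br9 of length 2.38 Å in the transition structure. The guess of 2.28 Å for C8-Br9 ended up 0.10 Å too short. The potential stands in for ωB97M-V in def2-TZVPD.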